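Which bonds have to be made and which have to change in `C=CC[N+:6](=[CH2:3])[O-:9].C1CC1[CH:4]=[CH2:8]>>C=CC[N:6]1[CH2:3][CH2:8][C@H:4](C2CC2)[O:9]1`? Two new bonds form, C3-C8 and O9-C4. C3-N6 drops to a single bond, and C8-C4 drops to a single bond. N6-O9 is drawn as a single bond on both sides of the arrow. No bond is drawn as breaking outright.

What are the two molecules? The molecule `C=CC[N+:6](=[CH2:3])[O-:9]` has a central nitrogen, N6, with three neighbours: C3 through a double bond, O9 through a single bond, and a carbon of an allyl group. N6 carries a formal positive charge and O9 a formal negative charge. The molecule `[CH2:8]=[CH:4]C1CC1` has a carbon-carbon double bond between C4 and C8, with a cyclopropyl group on C4. The step drawn here, read from left to right, is a 1,3-dipolar cycloaddition of a nitrone to an alkene.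

What stands on the reacting atoms? C3 is a methylene end, with two hydrogens and no other group. O9 bears no group at all. N6 bears the allyl group, whose own double bond stands apart from the bonds that change. C8 is the methylene end of the alkene. C4 bears one hydrogen and the cyclopropyl group, so the substituted alkene carbon is the one that meets the oxygen. The methylene end of the nitrone meets the methylene end of the alkene.

What does the product look like? The molecule `C=CC[N:6]1[CH2:3][CH2:8][C@H:4](C2CC2)[O:9]1` holds a five-membered ring with one nitrogen, one oxygen and three carbons. Going round it, the atoms run N6, C3, C8, C4, O9 and back to N6. The nitrogen and the oxygen are neighbours in this ring. Two methylene carbons, C3 and C8, stand side by side. The allyl group stays on N6, and the cyclopropyl group stays on C4, which is drawn with a defined configuration.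

What shape does the path pass through on its way there? At the saddle point, the reacting atoms N6, C3, C8, C4 and O9 form a ring of five atoms, and the shape is exo.

How far a bond has come means the share that it has made of its change in Wiberg bond order between the path's two ends; energies are electronic, at B3LYP-D3(BJ)/def2-SVP, in the gas phase, counted from the complex of the two partners. The step has a barrier of 14.2 kcal/mol and a reaction energy of -24.4 kcal/mol. At the saddle point C3-C8 measures 2.14 Å (bond order 0.41) and O9-C4 measures 2.22 Å (bond order 0.29).

At the saddle point the two forming bonds have come 36% of their way on the mean; its class, 415 steps computed alike, has a median of 39%, with eight of ten from 30% to 42%: this step lies inside that span. Up to a reaction energy of -20.9 kcal/mol, their median, these steps make up the more downhill half, with saddle points at a median of 37%; the other half at 41%: in this class the bonds have come less far at the saddle points of the more downhill steps; this step is of the more downhill half. Beside two other classes computed alike, from the most downhill on, each with its median reaction energy and the median of how far the bonds have come at its saddle points: a 1,3-dipolar cycloaddition of a nitrile sulfide to an alkyne, 205 steps: -75.4 kcal/mol, 18%; this step's class, 415 steps: -20.9 kcal/mol, 39%; an azide-tetrazole ring closure, 382 steps: +0.9 kcal/mol, 36%. A next step of this step's class has 9 points to allow for around the class's median: eight of ten or more of its steps keep within that; less far the more downhill that next step is. At the more reliable ωB97M-V/def2-TZVP the median reaction energy for the azide-tetrazole ring closure would be about -5 kcal/mol in place of +0.9 kcal/mol, so over half of the steps counted for it are downhill, not uphill.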